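A: In `COc1ccc([N+:6]([CH-:9][C:2](C)=[CH2:5])=[CH2:8])cc1>>COc1ccc([N:6]2[CH:9]=[C:2](C)[CH2:5][CH2:8]2)cc1`, which bonds change, and how high is the climb?

B: Start with the bonds, reading the labels off the drawing. C8-C5 is the new bond: it joins the methylene end on N6 to the methylene end on C2. N6-C8 drops to a single bond, C2-C5 drops to a single bond, and C9-C2 rises to a double bond. No bond breaks in the drawing. The product holds a five-membered ring.

Next, look at what sits on the reacting atoms. N6 carries an aryl ring with a methoxy group opposite it, and C2 carries a methyl group. N6 bears the formal positive charge and C9 the formal negative one.

As drawn, from left to right, this step is a 1,5-electrocyclisation of a C-vinyl azomethine ylide.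

That leaves several open questions. How far apart are C8 and C5 at the saddle point? How far has each bond come there? What charges do the two meeting carbons carry? How high is the climb, and where does the step end?

Take the distance first. The optimised saddle point has C8-C5 at 2.50 Å at the transition state, against C8-C5 at 1.55 Å at the product end of the path. Now for the bonding itself. By bond order is meant the Wiberg bond order in the IAO basis, by charge the IAO charge. The same structure has a C8-C5 bond order of 0.42 at the transition state. C8-C5 has made 31% of its change in bond order. This is an early transition state. Around the closing ring, the calculation shows a C9-C2 bond order of 1.46 at the transition state, an N6-C8 bond order of 1.28 and a C2-C5 bond order of 1.44. Along the path the bonds change in one stage.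

Now the two carbons that meet. Here the calculation has C8 with a charge of -0.34 e at the reactant end of the path, then C8 with a charge of -0.27 e at the transition state. Its partner shows C5 with a charge of -0.37 e at the reactant end of the path, then C5 with a charge of -0.35 e at the transition state.

That brings us to the height. Barriers are counted from the minimum at the reactant end of the path; unless something else is named they are given in free energy (harmonic, 1 M), in the gas phase, at B3LYP-D3(BJ)/def2-SVP. Keeping the structures of the saddle point and of the minima on both sides as B3LYP-D3(BJ)/def2-SVP gave them, the barrier in free energy (harmonic, 1 M) above the minimum at the reactant end of the path in the gas phase is 9.1 kcal/mol at B3LYP-D3(BJ)/def2-SVP, 8.1 kcal/mol at PBE0-D3(BJ)/def2-SVP, 9.8 kcal/mol at ωB97X-D/6-311+G(d,p) and 9.0 kcal/mol at ωB97X-D/def2-SVP.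

Does a surrounding medium move that climb? Going from the gas phase to the SMD (solvation model based on density) continuum model of acetonitrile at B3LYP-D3(BJ)/def2-SVP, in electronic energy, moves the barrier, counted from the reactant at its lowest located minimum, by 0.5 kcal/mol, which counts as about the same.

Past the saddle point, the step closes with a reaction energy in free energy (harmonic, 1 M) between the minima at the two ends of the path at B3LYP-D3(BJ)/def2-SVP in the gas phase that comes to -40.8 kcal/mol.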